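`COC(=O)C[N+:7](=[CH2:6])[O-:2].CC[C:3](C)=[CH2:1]`

The ring of reacting atoms at the saddle point has five members, O2, N7, C6, C1 and C3, and it belongs to the step `COC(=O)C[N+:7](=[CH2:6])[O-:2].CC[C:3](C)=[CH2:1]>>CC[C@:3]1(C)[O:2][N:7](CC(=O)OC)[CH2:6][CH2:1]1`.

As drawn, from left to right, this step is a 1,3-dipolar cycloaddition of a nitrone to an alkene.

What do the drawn structures demand of these atoms? On the left, N7 carries the formal positive charge, a double bond to C6, the side chain with the ester group, and O2, which bears the negative charge. In the alkene, C1 is the methylene end, and C3 carries a methyl and an ethyl group. Two bonds form: C6-C1 and O2-C3. C6-N7 drops to a single bond, and C1-C3 drops to a single bond. In the product, C3 is bound to O2, C1, the methyl group and the ethyl group.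

On which structures do the energies stand? The saddle point and the minima on both sides were optimised at B3LYP-D3(BJ)/def2-SVP, in the gas phase. The saddle point is exo, with methyl as the reference group. Each other level is a single point on those geometries. The setting, unless another is named: electronic energy, B3LYP-D3(BJ)/def2-SVP, the gas phase, with a barrier measured from the separated molecules.

What does a change of level do to the barrier? Two other levels are at hand, taken here in the order of their names. In the calculation, going from B3LYP-D3(BJ)/def2-SVP to ωB97M-V/def2-TZVP//B3LYP-D3(BJ)/def2-SVP, in electronic energy in the gas phase, raises the barrier, counted from the separated molecules, by 6.7 kcal/mol. For the second single point, going from B3LYP-D3(BJ)/def2-SVP to ωB97X-D/6-311+G(d,p)//B3LYP-D3(BJ)/def2-SVP, in electronic energy in the gas phase, raises the barrier, counted from the separated molecules, by 6.1 kcal/mol.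

How high is the barrier at each level? As computed, level after level on the same structures (the saddle point and the minima on both sides, from B3LYP-D3(BJ)/def2-SVP), the barrier in electronic energy above the separated molecules in the gas phase reads 5.1 kcal/mol at B3LYP-D3(BJ)/def2-SVP, 11.8 kcal/mol at ωB97M-V/def2-TZVP and 11.2 kcal/mol at ωB97X-D/6-311+G(d,p).

And what separates the two sides of the step once the product has formed? The calculation arrives at a reaction energy that comes to -36.1 kcal/mol in electronic energy between the separate, relaxed molecules of the two sides at B3LYP-D3(BJ)/def2-SVP in the gas phase. Next comes a reaction energy that comes to -39.4 kcal/mol in electronic energy between the separate, relaxed molecules of the two sides at ωB97M-V/def2-TZVP//B3LYP-D3(BJ)/def2-SVP in the gas phase, and the remaining level gives a reaction energy that comes to -37.8 kcal/mol in electronic energy between the separate, relaxed molecules of the two sides at ωB97X-D/6-311+G(d,p)//B3LYP-D3(BJ)/def2-SVP in the gas phase.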